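Groups first, straight off the drawing: `O=c1o[cH:8][c:1](C(F)(F)F)[cH:6][cH:9]1.C[C:2]#[C:5]Br>>C[C:2]1=[C:5](Br)[C@@H:9]2C(=O)O[C@H:8]1[C:1](C(F)(F)F)=[CH:6]2`. On the ring, the trifluoromethyl group sits on C1, directly beside C8, one of the two ring carbons that take a new bond. C8 carries a hydrogen and the ring oxygen; C9, the other one, carries a hydrogen and the carbonyl carbon of the ester group. On the alkyne, C2 carries a methyl group and C5 carries bromine. The step drawn here, read from left to right, is a Diels-Alder reaction of a 2-pyrone with an alkyne.

The pyrone `O=c1[cH:9][cH:6][c:1](C(F)(F)F)[cH:8]o1` is a six-membered ring of five carbons and one oxygen; going round, it runs carbonyl carbon, ring oxygen, C8, C1, C6, C9. Written with localised bonds, it has double bonds at C1-C8 and C9-C6, joined through the single bond C6-C1. The alkyne `C[C:2]#[C:5]Br` is a short chain: methyl group, C2, C5, bromine, with the triple bond at C5-C2.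

Two bonds form. C9-C5 forms between the ring carbon beside the carbonyl carbon and the alkyne carbon that bears bromine. C8-C2 forms between the ring carbon beside the ring oxygen and the alkyne carbon that bears the methyl group. Nothing breaks. C1-C8 drops to a single bond, C9-C6 drops to a single bond, C6-C1 rises to a double bond, and C5-C2 drops to a double bond.

The product `C[C:2]1=[C:5](Br)[C@H:9]2[CH:6]=[C:1](C(F)(F)F)[C@@H:8]1OC2=O` is bicyclic. C8 and C9 are now bridgeheads, each bearing a hydrogen, linked by three bridges: C2 and C5 with their methyl group and bromine, C1 and C6 with the trifluoromethyl group on C1, and the ester link of ring oxygen and carbonyl carbon.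

B3LYP-D3(BJ)/def2-SVP, gas phase, for energies, geometries and harmonic frequencies alike; in this class two molecules meet at the saddle point, and both barriers count from the separated molecules. Added here is the change in zero-point energy, the energy that a molecule's vibrations keep even at absolute zero. The barrier goes from 18.9 kcal/mol in electronic energy to 19.7 kcal/mol with zero-point energy: by +0.8 kcal/mol. 157 reactions counted for the class: a median correction of +0.7 kcal/mol, four in five between +0.5 kcal/mol and +1.0 kcal/mol. A margin of 0.3 kcal/mol around the electronic barrier plus 0.7 kcal/mol took in at least four in five of these reactions: keep it for a further reaction. This reaction's own sum, 19.6 kcal/mol, misses the computed 19.7 kcal/mol by 0.1 kcal/mol: inside the margin.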